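The forecaster pictured a thermal four-center addition on seeing the reaction `C[C:9](C)=[CH:3]N.C[C:2](N)=[O:6]>>C[C:2]1(N)[O:6][C:9](C)(C)[CH:3]1N`, and it judged that such an addition would be costly in itself. As drawn, C2 bears a methyl group and an amino group, C3 bears an amino group, and C9 bears two methyl groups. The product is a four-membered ring of C2, O6, C9 and C3. C2-C3 and O6-C9 form, C9-C3 drops to a single bond and C2-O6 drops to a single bond. Nothing is lost in the step, and all the atoms of both molecules end up in the one product.

The forecaster expected a poor approach of the two pi systems. It reasoned that an amino group on C3 would make C9 the nucleophilic end of the double bond. Attachment of C3 to the carbonyl carbon C2 would then be the electronically mismatched sense, and the usual donor-acceptor pairing would bring no help. The forecaster judged the amide carbonyl a weak electrophile, since its nitrogen would donate into it. Both points were expected to add to the barrier above the complex.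

The forecaster assumed that C2-C3 would form first. It mistakenly pictured that bond pushing the alkene electrons toward C9, when the bond would draw them away, and it expected the two methyl groups on C9 to stabilize a developing positive charge. The carbonyl oxygen was expected to pick up negative charge, with help from the amide nitrogen. O6-C9 would then be made to a tertiary center, and it should be clearly less advanced at the transition state. The forecaster concluded that O6-C9 would stand considerably longer than C2-C3 at the transition state. It expected the transition state to be roughly central between reactants and product.

In the calculation, partner A is `C[C:9](C)=[CH:3]N`, which bears C3 and C9, and partner B is `C[C:2](N)=[O:6]`, which bears C2 and O6. Here the path runs in one stage, and the saddle point on it has a single imaginary frequency of 950i cm-1. The reacting atoms form a ring of four atoms at that point. Of the stretching of the two forming bonds in the imaginary mode, C2-C3 makes up 58%, and of the stretching of the two forming bonds in the imaginary mode, O6-C9 makes up 42%.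

The geometry comes next, starting with the carbon-carbon contact. The optimised transition state has a C2-C3 distance of 2.04 Å at the transition state. The forecast of 2.00 Å for C2-C3 was 0.04 Å too short, which counts as a hit. Attention then moves to the contact at oxygen, where the same structure has an O6-C9 distance of 1.98 Å. The forecast of 2.30 Å for O6-C9 was 0.32 Å too long. The product end of the path has a C2-C3 distance of 1.56 Å at the product end of the path and an O6-C9 distance of 1.46 Å.

For the energies of the step, what follows is electronic energy at ωB97M-V/def2-TZVP on geometries from B3LYP-D3(BJ)/def2-SVP in the gas phase wherever nothing else is named, with each barrier counted from the complex of the two partners. The cost of reaching the saddle point divides between the two molecules, and the electronic distortion energy of partner B at B3LYP-D3(BJ)/def2-SVP in the gas phase, 23.3 kcal/mol, is larger than that of partner A, 19.8 kcal/mol. The 19.8 kcal/mol of electronic energy to distort partner A, the 23.3 kcal/mol of electronic energy to distort partner B and the electronic interaction energy of 14.8 kcal/mol between them add up to the barrier of 57.9 kcal/mol in electronic energy above the separated molecules at B3LYP-D3(BJ)/def2-SVP in the gas phase. The climb from the complex of the two partners comes out as a barrier of 63.8 kcal/mol in electronic energy above the complex of the two partners at ωB97M-V/def2-TZVP//B3LYP-D3(BJ)/def2-SVP in the gas phase. The blind forecast of 38.0 kcal/mol for the barrier in electronic energy above the complex of the two partners at ωB97M-V/def2-TZVP//B3LYP-D3(BJ)/def2-SVP in the gas phase was 25.8 kcal/mol too low. For the step as a whole, the calculation reports a reaction energy of 10.1 kcal/mol in electronic energy between the minima at the two ends of the path at ωB97M-V/def2-TZVP//B3LYP-D3(BJ)/def2-SVP in the gas phase.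

Last comes the position of the transition state along the path, read from the bonds. For this question, the charges are IAO charges and the bond orders are of Wiberg's kind, in the IAO basis, at B3LYP-D3(BJ)/def2-SVP. The two new bonds show a C2-C3 bond order of 0.41 at the transition state and an O6-C9 bond order of 0.30. The same structure has a C9-C3 bond order of 1.19 and a C2-O6 bond order of 1.15. C2-C3 has covered 44% of the way to its product bond order, and O6-C9 has covered 33% of the way to its product bond order. On average the two forming bonds stand at 38% of their change in bond order, and the calculation adds a synchronicity of 0.85 at the transition state. The blind forecast that the transition state would be central does not hold: this is an early transition state.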